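I start with what the forecaster could see. It saw the drawn structures, the list of bonds that change, the method and the medium. It saw no number from the calculation. I put myself in the same seat.

The reactant is `O=[C:4]1[CH2:9][C@@H:3](C(F)(F)F)[O:8]1`. It is a four-membered ring made of C4, C9, C3 and O8. C4 carries the outer carbonyl oxygen. C3 carries the trifluoromethyl group. The products are `[CH2:9]=[C:4]=O` and `[O:8]=[CH:3]C(F)(F)F`. I read off the changes. C9-C3 breaks. O8-C4 breaks. These two bonds sit across the ring from each other. C9-C4 rises to a double bond. C3-O8 rises to a double bond. No new bond forms between atoms that were apart.

Now the forecaster's line of thought. The forecaster reasoned that both ring bonds would break in one event. It thought of the reverse reaction as an attack of the aldehyde oxygen on the central carbon of the cumulated fragment, and it expected the carbon-carbon bond to close afterward. The forecaster inferred that the forward fragmentation should stretch the carbon-carbon bond further than the carbon-oxygen bond. The forecaster argued that the trifluoromethyl group would disfavour positive charge at the carbon that bears it, so it expected a compact saddle point. It also thought that the group would stabilise negative charge on the ring oxygen, so it expected the carbon-oxygen bond to be only moderately stretched. On the barrier, the forecaster reasoned that two sigma bonds would break with only partial payback from the new pi bonds. It expected the opening of the small ring to take some of that cost away. On the position, the forecaster pictured one bond as advanced and the other as hardly started, and it guessed a central transition state.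

I turn to the calculation, geometry before energy. I take the carbon-carbon bond. The optimised structures have C9-C3 at 1.54 Å at the reactant end of the path and C9-C3 at 2.02 Å at the transition state. The forecast of 2.20 Å for C9-C3 is 0.18 Å longer than the calculated value.

Next the ring carbon-oxygen bond. Here I find O8-C4 at 1.38 Å at the reactant end of the path and O8-C4 at 2.05 Å at the transition state. On this distance, the forecast of 1.85 Å for O8-C4 is 0.20 Å shorter than the calculated value. The guess that the carbon-carbon bond would stretch further than the carbon-oxygen bond does not hold: O8-C4 has lengthened more than C9-C3.

What does the saddle point move along? It has a single imaginary frequency of 589i cm-1. Of the stretching of the two breaking bonds in the imaginary mode, C9-C3 makes up 50%.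

Lengths are one measure. Bond orders are another, and I need a convention for them: the bond orders are of Wiberg's kind, in the IAO basis and the charges are IAO charges, at B3LYP-D3(BJ)/def2-SVP. For the two bonds that break, the bond order of O8-C4 at the transition state, 0.26, is smaller than that of C9-C3, 0.45. The two bonds that stay in the fragments show a C9-C4 bond order of 1.34 at the transition state and a C3-O8 bond order of 1.43.

How far along is each breaking bond? C9-C3 has covered 56% of the way to its product bond order. O8-C4 has covered 75% of the way to its product bond order. On average the two breaking bonds stand at 65% of their change in bond order. As for the shape of the route, the path runs in one stage. That brings me to where the saddle point sits. The blind forecast that the transition state would be central does not hold: this is a late transition state.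

I glance at the charges, each atom against itself. O8 goes from a charge of -0.36 e on O8 at the reactant end of the path to a charge of -0.49 e on O8 at the transition state. C9 goes from a charge of -0.33 e on C9 at the reactant end of the path to a charge of -0.44 e on C9 at the transition state.

Only now do I ask about energy. I fix the convention once: unless something else is named, an energy here is an electronic energy at ωB97M-V/def2-TZVP on geometries from B3LYP-D3(BJ)/def2-SVP in the gas phase, and a barrier is counted from the reactant at its lowest located minimum. How do the two sides compare? The fragmentation comes with a reaction energy of 37.6 kcal/mol in electronic energy between the separate, relaxed molecules of the two sides at ωB97M-V/def2-TZVP//B3LYP-D3(BJ)/def2-SVP in the gas phase. How high is the climb? The calculation finds a barrier in electronic energy above the reactant at its lowest located minimum at ωB97M-V/def2-TZVP//B3LYP-D3(BJ)/def2-SVP in the gas phase that comes to 58.9 kcal/mol. Set against that, the blind forecast of 48.0 kcal/mol for the barrier in electronic energy above the reactant at its lowest located minimum at ωB97M-V/def2-TZVP//B3LYP-D3(BJ)/def2-SVP in the gas phase lies 10.9 kcal/mol under the calculated value.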